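`O=[C:1]1[CH:5]=[CH:6][C@@:9]1(F)c1ccco1`

The bonds to watch are C1-C9, the one that has to break, and C1-C5, C6-C9 and C5-C6, which change their order, all in this drawing: `O=[C:1]1[CH:5]=[CH:6][C@@:9]1(F)c1ccco1>>O=[C:1]=[CH:5]/[CH:6]=[C:9](/F)c1ccco1`. The step drawn here, read from left to right, is an electrocyclic ring opening of a cyclobutenone to a vinylketene.

On the left is a four-membered carbon ring: C1, C5, C6 and C9 in that order, closed by the bond from C9 back to C1. C1 is the ring's carbonyl carbon and holds the one oxygen outside the furan. C5 and C6 each carry one hydrogen and share the ring's double bond. C9 is the saturated ring carbon. It carries a fluorine and a furan ring, attached through the furan carbon next to the furan oxygen. With its ring bonds to C1 and C6, that makes four different groups, so C9 is a stereocentre, drawn with one defined configuration. None of the furan's atoms is a reacting atom here, and both the fluorine and the furan stay on C9 across the arrow.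

No bond forms between atoms that start apart. C1-C9 breaks, and that opens the four-membered ring. C1-C5 rises to a double bond. C6-C9 rises to a double bond. C5-C6 drops to a single bond.

The product is an open chain, with the furan as its one ring. C1 now has two double bonds, one to its oxygen and one to C5, and no other neighbour. C9 is no stereocentre in the product. It carries the fluorine and the furan at one end of the double bond to C6, drawn with the fluorine trans to C5.

Geometries from B3LYP-D3(BJ)/def2-SVP; on them electronic energies in the gas phase, barriers from the minimum at the reactant end of the path. This step's barrier is 21.8 kcal/mol at B3LYP/def2-SVP and 21.3 kcal/mol at B3LYP-D3(BJ)/def2-SVP: it moves by -0.5 kcal/mol. Its class, 95 steps computed alike, has a median of -0.6 kcal/mol for that change, with eight of ten from -1.0 kcal/mol to -0.3 kcal/mol: this step lies inside that span. Add the class's median to a barrier at B3LYP/def2-SVP: in eight of ten or more of these steps the sum lay within 0.4 kcal/mol of the barrier at B3LYP-D3(BJ)/def2-SVP; on a next step of the class allow for as much. This step's own sum, 21.2 kcal/mol, misses its barrier at B3LYP-D3(BJ)/def2-SVP by 0.1 kcal/mol: within the allowance; without the median added the miss is 0.5 kcal/mol; this step is one of the 95 steps counted.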